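What could the forecaster see, and what was hidden from it? It saw two drawn molecules, the list of bonds that change, and the method to be used. It saw no energy, no length and no bond order. To name the players: partner A is `[O-:3][N+:1]#[C:4]Cl`, which bears N1, O3 and C4, and partner B is `CO[C:5]1=[CH:8]CCCC1=O`, which bears C5 and C8. The whole step, with labels, is `Cl[C:4]#[N+:1][O-:3].CO[C:5]1=[CH:8]CCCC1=O>>CO[C@@:5]12C(=O)CCC[C@@H:8]1[O:3][N:1]=[C:4]2Cl`.

What can anyone read off these drawings? In partner A a chlorine sits on C4, and C4 is joined to N1, which carries the oxide oxygen O3. In partner B the atom C5 bears a methoxy group and stands next to the ketone carbon of a six-membered ring. Its neighbour C8 carries one hydrogen. C4-C5 forms and O3-C8 forms, so a new ring closes onto the old one. At the transition state the reacting atoms make a ring of five.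

How did the forecaster go on from there? The forecaster reasoned that both new bonds would be made in one transition state, though unequally. It reasoned that C5 becomes a quaternary carbon and should be hard for C4 to reach. The forecaster thought that the ketone would pull electron density away from C8, and that the oxygen end of partner A would be drawn there. O3-C8 was therefore expected to be the shorter contact at the transition state, and C4-C5 was expected to be the longer one. On the barrier, the forecaster argued that the electronic cost of such an addition should be low, and that the chlorine should make partner A reactive. It reasoned that bringing two molecules together would cost entropy in a free energy, and that the trisubstituted alkene would add to the cost. On the look of the transition state, the forecaster judged that long forming bonds and a strongly exergonic reaction should place it early on the path.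

What has to be known to test this? The geometry of the saddle point comes up as the opening question. For the carbon-carbon contact the optimised structure has a C4-C5 distance of 2.28 Å at the transition state. The forecast of 2.30 Å for C4-C5 was 0.02 Å too long, which counts as a hit. For the oxygen contact the same structure has an O3-C8 distance of 2.27 Å. On this second distance, the forecast of 2.15 Å for O3-C8 was 0.12 Å too short, which counts as a hit.

A length alone does not tell how much bonding there is. What is counted as bonding must be fixed beforehand: the bond orders are of Wiberg's kind, in the IAO basis and the charges are IAO charges, at B3LYP-D3(BJ)/def2-SVP. With that settled, the bond order of C4-C5 at the transition state, 0.23, and that of O3-C8, 0.24, are about the same. How much of the whole change is that? In the calculation, the two forming bonds have made 26% of their change in bond order on average at the transition state. Where on the path does this put the saddle point? The blind forecast that the transition state would be early holds: this is an early transition state.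

What does it cost each molecule to reach this shape? An energy needs its convention: the level is ωB97M-V/def2-TZVP//B3LYP-D3(BJ)/def2-SVP in the gas phase and the energies are given in free energy (low modes after Grimme, 1 M), unless something else is named; a barrier is counted from the separated molecules. The electronic split is then plain, for the 19.0 kcal/mol of electronic energy to distort partner A, the 4.6 kcal/mol of electronic energy to distort partner B and the electronic interaction energy of -18.8 kcal/mol between them add up to the barrier of 4.8 kcal/mol in electronic energy above the separated molecules at B3LYP-D3(BJ)/def2-SVP in the gas phase.

How much does the answer depend on the method chosen for the energy? On fixed geometries, keeping the structures of the saddle point and of the minima on both sides as B3LYP-D3(BJ)/def2-SVP gave them, the barrier in free energy (low modes after Grimme, 1 M) above the separated molecules in the gas phase is 16.1 kcal/mol at B3LYP-D3(BJ)/def2-SVP, 13.4 kcal/mol at B3LYP-D3(BJ)/6-31G(d), 20.5 kcal/mol at M06-2X/6-311+G(d,p), 24.3 kcal/mol at ωB97X-D/def2-TZVP and 21.0 kcal/mol at ωB97M-V/def2-TZVP. And how much free energy is released once the ring has closed? The computed answer is a reaction energy of -38.1 kcal/mol in free energy (low modes after Grimme, 1 M) between the separate, relaxed molecules of the two sides at ωB97M-V/def2-TZVP//B3LYP-D3(BJ)/def2-SVP in the gas phase.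

That leaves the height of the climb itself, at the method the forecaster was asked about. Here the calculation arrives at a barrier of 21.0 kcal/mol in free energy (low modes after Grimme, 1 M) above the separated molecules at ωB97M-V/def2-TZVP//B3LYP-D3(BJ)/def2-SVP in the gas phase. Set against this figure, the blind forecast of 25.0 kcal/mol for the barrier in free energy (low modes after Grimme, 1 M) above the separated molecules at ωB97M-V/def2-TZVP//B3LYP-D3(BJ)/def2-SVP in the gas phase was 4.0 kcal/mol too high.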